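In `CC(=O)c1ccc([C:5]#[N+:1][N-:8][C:6](C(F)(F)F)=[CH2:2])cc1>>CC(=O)c1ccc([C:5]2=[N:1][N:8]=[C:6](C(F)(F)F)[CH2:2]2)cc1`, the bond that has to be made is C5-C2, and no link between two atoms has to be broken outright. The remaining changes concern bonds that stay in place: C6-C2 drops to a single bond, N8-C6 rises to a double bond, and C5-N1, drawn triple on the left, is drawn double on the right. C5 carries the aryl ring with its acetyl group, C6 carries the trifluoromethyl group, and C2 is a methylene end. The left-hand structure has a formal positive charge on N1 and a formal negative charge on N8, whereas the right-hand structure has no formal charges. The product is drawn with a five-membered ring. As drawn, from left to right, this step is a 1,5-electrocyclisation of an N-vinyl nitrile imine.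

How high is the barrier to this closure? What becomes of that number when the kind of energy changes, and what becomes of it when the energies of the same geometries come from other levels? The level is ωB97M-V/def2-TZVP//B3LYP-D3(BJ)/def2-SVP in the gas phase, the energies are given in electronic energy and a barrier is counted from the reactant at its lowest located minimum, unless something else is named. For the closure, the calculation finds a 15.5 kcal/mol barrier at ωB97M-V/def2-TZVP//B3LYP-D3(BJ)/def2-SVP in the gas phase, in electronic energy, above the reactant at its lowest located minimum.

The bare electronic energy is the starting point for the other kinds. Zero-point energy is the vibrational energy that a molecule retains even in its lowest vibrational state. With this term counted, the saddle point carries a 14.8 kcal/mol barrier at ωB97M-V/def2-TZVP//B3LYP-D3(BJ)/def2-SVP in the gas phase, in electronic energy with zero-point energy, above the reactant at its lowest located minimum. The level of the geometries offers a parallel comparison: going from electronic energy to electronic energy with zero-point energy at B3LYP-D3(BJ)/def2-SVP in the gas phase moves the barrier, counted from the reactant at its lowest located minimum, by 0.7 kcal/mol: the two values count as about the same.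

Enthalpy is the next kind, and here the step has a 14.2 kcal/mol barrier at ωB97M-V/def2-TZVP//B3LYP-D3(BJ)/def2-SVP in the gas phase, in enthalpy, above the reactant at its lowest located minimum. The parallel comparison runs as follows: going from electronic energy to enthalpy at B3LYP-D3(BJ)/def2-SVP in the gas phase lowers the barrier, counted from the reactant at its lowest located minimum, by 1.3 kcal/mol.

Free energy comes next, beginning with the harmonic treatment, which yields a 15.6 kcal/mol barrier at ωB97M-V/def2-TZVP//B3LYP-D3(BJ)/def2-SVP in the gas phase, in free energy (harmonic, 1 atm), above the reactant at its lowest located minimum. At the level of the geometries, going from electronic energy to free energy (harmonic, 1 atm) at B3LYP-D3(BJ)/def2-SVP in the gas phase moves the barrier, counted from the reactant at its lowest located minimum, by 0.1 kcal/mol: the two values count as about the same. The treatment of the low modes is the next choice, and it yields a 15.3 kcal/mol barrier at ωB97M-V/def2-TZVP//B3LYP-D3(BJ)/def2-SVP in the gas phase, in free energy (low modes after Grimme, 1 atm), above the reactant at its lowest located minimum. Its parallel is this: going from electronic energy to free energy (low modes after Grimme, 1 atm) at B3LYP-D3(BJ)/def2-SVP in the gas phase moves the barrier, counted from the reactant at its lowest located minimum, by 0.2 kcal/mol: the two values count as about the same.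

The standard state remains. The harmonic treatment then yields a 15.6 kcal/mol barrier at ωB97M-V/def2-TZVP//B3LYP-D3(BJ)/def2-SVP in the gas phase, in free energy (harmonic, 1 M), above the reactant at its lowest located minimum. In the same comparison as before, going from electronic energy to free energy (harmonic, 1 M) at B3LYP-D3(BJ)/def2-SVP in the gas phase moves the barrier, counted from the reactant at its lowest located minimum, by 0.1 kcal/mol: the two values count as about the same. The low-mode treatment yields a 15.3 kcal/mol barrier at ωB97M-V/def2-TZVP//B3LYP-D3(BJ)/def2-SVP in the gas phase, in free energy (low modes after Grimme, 1 M), above the reactant at its lowest located minimum. Here too there is a parallel: going from electronic energy to free energy (low modes after Grimme, 1 M) at B3LYP-D3(BJ)/def2-SVP in the gas phase moves the barrier, counted from the reactant at its lowest located minimum, by 0.2 kcal/mol: the two values count as about the same.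

What of the level of theory, with the geometries held fixed? The barrier in electronic energy above the reactant at its lowest located minimum in the gas phase, always with the saddle point and the minima on both sides as optimised at B3LYP-D3(BJ)/def2-SVP, comes to 20.5 kcal/mol at B3LYP-D3(BJ)/def2-SVP, 19.8 kcal/mol at M06-2X/6-31G(d), 16.9 kcal/mol at ωB97X-D/6-311+G(d,p), 17.7 kcal/mol at ωB97X-D/def2-TZVP and 15.5 kcal/mol at ωB97M-V/def2-TZVP. Each of these can be set against the level of the geometries. For the first of them, from B3LYP-D3(BJ)/def2-SVP to M06-2X/6-31G(d)//B3LYP-D3(BJ)/def2-SVP the barrier, counted from the reactant at its lowest located minimum, moves by 0.7 kcal/mol: the two values count as about the same; both barriers are in electronic energy in the gas phase. For the second, from B3LYP-D3(BJ)/def2-SVP to ωB97X-D/6-311+G(d,p)//B3LYP-D3(BJ)/def2-SVP the barrier, counted from the reactant at its lowest located minimum, falls by 3.6 kcal/mol; both barriers are in electronic energy in the gas phase. For the third, from B3LYP-D3(BJ)/def2-SVP to ωB97X-D/def2-TZVP//B3LYP-D3(BJ)/def2-SVP the barrier, counted from the reactant at its lowest located minimum, falls by 2.8 kcal/mol; both barriers are in electronic energy in the gas phase.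

The path ends at `CC(=O)c1ccc(C2=NN=C(C(F)(F)F)C2)cc1`. The closure has a reaction energy of -35.9 kcal/mol at B3LYP-D3(BJ)/def2-SVP in the gas phase, in electronic energy, between the minima at the two ends of the path. It also has a reaction energy of -47.5 kcal/mol at ωB97M-V/def2-TZVP//B3LYP-D3(BJ)/def2-SVP in the gas phase, in electronic energy, between the minima at the two ends of the path.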